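On the left side of `CC(=O)c1ccc([C:1]#[N+:8][CH-:4]/[CH:3]=[CH:10]\[CH3:2])cc1>>CC(=O)c1ccc(/[CH:1]=[N:8]/[CH:4]=[CH:3]\[CH:10]=[CH2:2])cc1`, the nitrile carbon C1 carries a benzene ring with an acetyl group para to it, and a triple bond joins C1 to N8. N8 bears the formal positive charge and its neighbour C4 the formal negative charge. From C4 the chain runs on through C3 and C10, which share a double bond, to the methyl carbon C2, and H2 is one of the hydrogens on C2. On the right side the former H2 stands on C1, the atom that carries the ring. H2-C1 forms and H2-C2 breaks. Along the chain, C3-C4 rises to a double bond, C10-C3 drops to a single bond and C2-C10 rises to a double bond. N8-C1 is drawn triple on the left and double on the right. As drawn, from left to right, this step is a [1,6] shift of hydrogen from a methyl group, cis to the dipole on the far carbon of the vinyl group, to the nitrile carbon of a C-vinyl nitrile ylide, giving a 2-azatriene.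

The saddle point and the minima on both sides were optimised at B3LYP-D3(BJ)/def2-SVP, and each of the other levels enters as a single point on those structures. How high is the barrier at the level of the optimisation? What does each single point give? How far from the first value does each of them lie? What follows is electronic energy at B3LYP-D3(BJ)/def2-SVP in the gas phase, with each barrier counted from the minimum at the reactant end of the path, wherever nothing else is named. For the passage of H2 from C2 to C1, the optimised structures give a barrier that comes to 10.2 kcal/mol above the minimum at the reactant end of the path, in electronic energy at B3LYP-D3(BJ)/def2-SVP in the gas phase. The first single point brings a barrier that comes to 11.6 kcal/mol above the minimum at the reactant end of the path, in electronic energy at B3LYP/def2-SVP//B3LYP-D3(BJ)/def2-SVP in the gas phase. Next comes a barrier that comes to 11.2 kcal/mol above the minimum at the reactant end of the path, in electronic energy at B3LYP-D3(BJ)/def2-TZVP//B3LYP-D3(BJ)/def2-SVP in the gas phase. Another functional then enters, with a barrier that comes to 9.0 kcal/mol above the minimum at the reactant end of the path, in electronic energy at PBE0-D3(BJ)/def2-SVP//B3LYP-D3(BJ)/def2-SVP in the gas phase. Beside it stands a barrier that comes to 9.5 kcal/mol above the minimum at the reactant end of the path, in electronic energy at PBE0-D3(BJ)/def2-TZVP//B3LYP-D3(BJ)/def2-SVP in the gas phase. The last single point yields a barrier that comes to 10.5 kcal/mol above the minimum at the reactant end of the path, in electronic energy at ωB97X-D/def2-SVP//B3LYP-D3(BJ)/def2-SVP in the gas phase.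

What separates the two ends of the path? The optimisation level assigns the step a -18.8 kcal/mol reaction energy between the minima at the two ends of the path, in electronic energy at B3LYP-D3(BJ)/def2-SVP in the gas phase. The single points, in the same sequence, begin with a -18.1 kcal/mol reaction energy between the minima at the two ends of the path, in electronic energy at B3LYP/def2-SVP//B3LYP-D3(BJ)/def2-SVP in the gas phase. Then comes a -20.1 kcal/mol reaction energy between the minima at the two ends of the path, in electronic energy at B3LYP-D3(BJ)/def2-TZVP//B3LYP-D3(BJ)/def2-SVP in the gas phase. The step next shows a -18.4 kcal/mol reaction energy between the minima at the two ends of the path, in electronic energy at PBE0-D3(BJ)/def2-SVP//B3LYP-D3(BJ)/def2-SVP in the gas phase. After that stands a -19.9 kcal/mol reaction energy between the minima at the two ends of the path, in electronic energy at PBE0-D3(BJ)/def2-TZVP//B3LYP-D3(BJ)/def2-SVP in the gas phase. The sequence closes with a -21.8 kcal/mol reaction energy between the minima at the two ends of the path, in electronic energy at ωB97X-D/def2-SVP//B3LYP-D3(BJ)/def2-SVP in the gas phase.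

The barriers can now be set one by one against the value from the optimisation level. To begin with, set against B3LYP-D3(BJ)/def2-SVP, B3LYP/def2-SVP//B3LYP-D3(BJ)/def2-SVP raises the barrier, counted from the minimum at the reactant end of the path, by 1.4 kcal/mol; both barriers are in electronic energy in the gas phase. For the next pair, set against B3LYP-D3(BJ)/def2-SVP, PBE0-D3(BJ)/def2-SVP//B3LYP-D3(BJ)/def2-SVP lowers the barrier, counted from the minimum at the reactant end of the path, by 1.2 kcal/mol; both barriers are in electronic energy in the gas phase. In the pair after it, set against B3LYP-D3(BJ)/def2-SVP, PBE0-D3(BJ)/def2-TZVP//B3LYP-D3(BJ)/def2-SVP moves the barrier, counted from the minimum at the reactant end of the path, by 0.7 kcal/mol: the two values count as about the same; both barriers are in electronic energy in the gas phase. Last in the sequence, set against B3LYP-D3(BJ)/def2-SVP, ωB97X-D/def2-SVP//B3LYP-D3(BJ)/def2-SVP moves the barrier, counted from the minimum at the reactant end of the path, by 0.3 kcal/mol: the two values count as about the same; both barriers are in electronic energy in the gas phase.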